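`C/[N:7]=[CH:3]/[CH:5]=[C:9](/c1cc(F)cc(F)c1)[CH3:1]`

C9 carries a methyl group, whose carbon is C1, and a difluorophenyl ring. At the other end of the chain, N7 carries a second methyl group and is doubly bonded to C3. C3 is singly bonded to C5, and C5 is doubly bonded to C9. Drawn with labels, the step is `C/[N:7]=[CH:3]/[CH:5]=[C:9](/c1cc(F)cc(F)c1)[CH3:1]>>C[NH:7]/[CH:3]=[CH:5]\[C:9](c1cc(F)cc(F)c1)=[CH2:1]`. The step drawn here, read from left to right, is a [1,5] sigmatropic shift of hydrogen from a methyl group, cis to the imine carbon and facing the lone pair of nitrogen, to the nitrogen of a 1-azadiene, giving a dienamine. H1 starts on C1 and ends on N7: H1-C1 breaks and H1-N7 forms. In the drawn structures, C1-C9 rises to a double bond, C9-C5 drops to a single bond, C5-C3 rises to a double bond and C3-N7 drops to a single bond.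

The forecaster reasoned that the hydrogen would migrate within the molecule along the chain from C1 to N7. It concluded that the shift would pass through a single transition state, in one stage with no intermediate. The forecaster argued that nitrogen should accept the hydrogen more readily than carbon would, and that the partial breaking of a carbon-hydrogen bond should still keep the barrier up. The forecaster pictured H1 as starting far from N7, and it concluded that H1-C1 would have to lengthen before any bonding to N7 could develop. H1-C1 should therefore change first. The forecaster judged the reaction to be roughly thermoneutral, and it expected a central transition state with the hydrogen roughly midway between C1 and N7.

The setting, unless another is named: electronic energy, B3LYP-D3(BJ)/def2-SVP, the gas phase, with a barrier measured from the minimum at the reactant end of the path. The bond orders are of Wiberg's kind, in the IAO basis. The bonds to look at in the calculation are H1-N7 and H1-C1: at 27% of the stretch of the path in which the bonds change, the electronic energy at B3LYP-D3(BJ)/def2-SVP in the gas phase is 15.9 kcal/mol above the minimum at the reactant end of the path, with H1-N7 at 1.66 Å (bond order 0.13), H1-C1 at 1.13 Å (0.79). Where does the transition state lie? The transition state is reached at 47% of the stretch of the path in which the bonds change. How high is it? The calculation gives a barrier of 29.2 kcal/mol at ωB97M-V/def2-TZVP//B3LYP-D3(BJ)/def2-SVP in the gas phase, in electronic energy, above the minimum at the reactant end of the path. The climb along the path itself comes out as a barrier of 26.1 kcal/mol at B3LYP-D3(BJ)/def2-SVP in the gas phase, in electronic energy, above the minimum at the reactant end of the path. The blind forecast of 30.0 kcal/mol for the barrier in electronic energy above the minimum at the reactant end of the path at B3LYP-D3(BJ)/def2-SVP in the gas phase lies 3.9 kcal/mol over the calculated value. Next, the position of the saddle point between the two ends. The blind forecast that the transition state would be central holds: early or late is judged here by the bond orders: on average the two forming and breaking bonds have come 53% of their way at the transition state (early under 40%, late over 60%), which makes it central; the place on the way, in per cent of the stretch, is a second measure. Do the two bonds to H1 change together or one after the other? The blind forecast that H1-C1 would change before H1-N7 along the path stays open: the calculation does not settle it. H1-C1 and H1-N7 are about equally far along at the transition state. Over the stretch as a whole, H1-C1 reaches half of its change at 46% of the stretch of the path in which the bonds change, and H1-N7 reaches half of its change at 47% of that stretch. The blind forecast that the path would run in one stage holds: along the path the bonds change in one stage. For H1 between N7 and C1, the calculation has this next: at 50% of the stretch of the path in which the bonds change, the electronic energy at B3LYP-D3(BJ)/def2-SVP in the gas phase is 25.7 kcal/mol above the minimum at the reactant end of the path, with H1-N7 at 1.26 Å (bond order 0.51), H1-C1 at 1.45 Å (0.38). The path goes on beyond the point at 50% of that stretch: the energy there is still 21.8 kcal/mol above the minimum at the product end of the path. Last comes a reaction energy of 3.9 kcal/mol at B3LYP-D3(BJ)/def2-SVP in the gas phase, in electronic energy, between the minima at the two ends of the path. At this level and between these minima, the reaction is more uphill than the forecaster's guess of roughly thermoneutral.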